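Two new bonds have to be made in `C/[CH:5]=[CH:4]/[CH:7]=[CH2:8].C/[N:3]=[CH:2]/c1ccncc1>>C[C@H:5]1[CH:4]=[CH:7][CH2:8][C@@H:2](c2ccncc2)[N:3]1C`: C8-C2 and C5-N3. The drawing shows none breaking outright. Instead, C2-N3 drops to a single bond, C4-C5 drops to a single bond, C8-C7 drops to a single bond, and C7-C4 rises to a double bond. C8 is the methylene end of the diene, and C5 is the end that carries a methyl group. On the partner, C2 carries the pyridine ring and N3 carries a methyl group.

The step drawn here, read from left to right, is a hetero-Diels-Alder reaction of a diene with a heterodienophile.

The saddle point and the minima on both sides were optimised at B3LYP-D3(BJ)/def2-SVP in the gas phase. At that saddle point the reacting atoms form a ring of six atoms, and the shape is endo. Every other level named here is a single point on those structures. A chemist planning this step has two plain questions: how high is the barrier, and how far does that number differ from one level to the next?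

Unless something else is named, barriers are counted from the separated molecules and given in electronic energy, in the gas phase, at B3LYP-D3(BJ)/def2-SVP. The calculation starts the step off with a barrier that comes to 17.4 kcal/mol in electronic energy above the separated molecules at B3LYP-D3(BJ)/def2-SVP in the gas phase. For the whole step, from the two molecules to the ring, it finds a -28.6 kcal/mol reaction energy in electronic energy between the separate, relaxed molecules of the two sides at B3LYP-D3(BJ)/def2-SVP in the gas phase.

Now the basis set changes and the rest of the name stays: the next level is B3LYP-D3(BJ)/def2-TZVP. What does the step cost there? The answer is a barrier that comes to 21.6 kcal/mol in electronic energy above the separated molecules at B3LYP-D3(BJ)/def2-TZVP//B3LYP-D3(BJ)/def2-SVP in the gas phase. The whole step comes to a -21.4 kcal/mol reaction energy in electronic energy between the separate, relaxed molecules of the two sides at B3LYP-D3(BJ)/def2-TZVP//B3LYP-D3(BJ)/def2-SVP in the gas phase. In electronic energy in the gas phase, the change from B3LYP-D3(BJ)/def2-SVP to B3LYP-D3(BJ)/def2-TZVP//B3LYP-D3(BJ)/def2-SVP raises the barrier, counted from the separated molecules, by 4.2 kcal/mol.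

Then the basis set goes back and another functional comes in, with PBE0-D3(BJ)/def2-SVP. The step now shows a barrier that comes to 15.1 kcal/mol in electronic energy above the separated molecules at PBE0-D3(BJ)/def2-SVP//B3LYP-D3(BJ)/def2-SVP in the gas phase. Its balance from start to finish is a -38.2 kcal/mol reaction energy in electronic energy between the separate, relaxed molecules of the two sides at PBE0-D3(BJ)/def2-SVP//B3LYP-D3(BJ)/def2-SVP in the gas phase. In electronic energy in the gas phase, the change from B3LYP-D3(BJ)/def2-SVP to PBE0-D3(BJ)/def2-SVP//B3LYP-D3(BJ)/def2-SVP lowers the barrier, counted from the separated molecules, by 2.3 kcal/mol.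

Two further functionals remain, both with the def2-TZVP basis set in their names: ωB97X-D/def2-TZVP and ωB97M-V/def2-TZVP. What do they make of the same two bonds? The former yields a barrier that comes to 24.3 kcal/mol in electronic energy above the separated molecules at ωB97X-D/def2-TZVP//B3LYP-D3(BJ)/def2-SVP in the gas phase. Its figure for the whole step is a -29.9 kcal/mol reaction energy in electronic energy between the separate, relaxed molecules of the two sides at ωB97X-D/def2-TZVP//B3LYP-D3(BJ)/def2-SVP in the gas phase. In electronic energy in the gas phase, the change from B3LYP-D3(BJ)/def2-SVP to ωB97X-D/def2-TZVP//B3LYP-D3(BJ)/def2-SVP raises the barrier, counted from the separated molecules, by 6.9 kcal/mol. The last level yields a barrier that comes to 23.0 kcal/mol in electronic energy above the separated molecules at ωB97M-V/def2-TZVP//B3LYP-D3(BJ)/def2-SVP in the gas phase. Its figure for the whole step is a -31.2 kcal/mol reaction energy in electronic energy between the separate, relaxed molecules of the two sides at ωB97M-V/def2-TZVP//B3LYP-D3(BJ)/def2-SVP in the gas phase. In electronic energy in the gas phase, the change from B3LYP-D3(BJ)/def2-SVP to ωB97M-V/def2-TZVP//B3LYP-D3(BJ)/def2-SVP raises the barrier, counted from the separated molecules, by 5.6 kcal/mol.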